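Problem. The allenyl ketone `C=C=CC(=O)C(C)(C)C` rearranges to the product `C=C(C=C=O)C(C)(C)C` in one step, `C=[C:7]=[CH:3][C:6](=[O:1])[C:8](C)(C)C>>C=[C:7]([CH:3]=[C:6]=[O:1])[C:8](C)(C)C`. How high is the barrier of this step, and which of the two bonds to the migrating carbon, C8-C6 or C8-C7, is further along at the transition state? On the convention of the answer: the level is B3LYP-D3/TZVP in the gas phase and the energies are given in electronic energy, unless something else is named; a barrier is counted from the reactant as the data set optimised it on its own. Bond orders and charges are ours, at B3LYP-D3(BJ)/def2-SVP on the geometries of the RGD1 data set; the energies are that set's own, at B3LYP-D3/TZVP; the set assigned the saddle point to this reaction with a trained classifier, and it reports no path followed from it at a DFT level.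

Solution. The structures are read before any number. In the reactant the quaternary carbon C8 of the tert-butyl group is bonded to the carbonyl carbon C6. C6 is bonded to C3, and C3 is bonded to C7, the middle carbon of the allene unit. In the product C8 is bonded to C7, and the atoms C3, C6 and O1 stand in a row of cumulated double bonds. Two single bonds therefore change: C8-C7 forms and C8-C6 breaks. Between the two drawings C6-C3 rises to a double bond and C3-C7 drops to a single bond. No hydrogen changes its place, and the product is one molecule. The reacting atoms C8, C6, C3 and C7 make a ring of four atoms at the transition state, so the step is a shift of a carbon group from one terminus of a three-carbon chain to the other.

The height of the barrier is the next question. The forecaster reasoned that a saturated carbon should tolerate poorly an arrangement in which its bonding orbital faces both termini at once. It reasoned that the three methyl groups on C8 would help the partly detached carbon to spread its deficit. The forecaster judged the product to be the less comfortable side, so that the transition state should sit high. For this case the calculation gives a barrier in electronic energy at B3LYP-D3/TZVP in the gas phase (above the reactant as the data set optimised it on its own) that comes to 78.8 kcal/mol. On the height of the barrier: the blind forecast of 40.0 kcal/mol for the barrier in electronic energy at B3LYP-D3/TZVP in the gas phase (above the reactant as the data set optimised it on its own) came out 38.8 kcal/mol too low. The energy balance of the two sides comes out as a reaction energy of -6.8 kcal/mol in electronic energy at B3LYP-D3/TZVP in the gas phase (between the molecules of the two sides, each as the data set optimised it on its own). The forecaster's guess that the product is the higher side did not hold at this level. For the back reaction the calculation gives an 85.5 kcal/mol reverse barrier in electronic energy at B3LYP-D3/TZVP in the gas phase (above the product as the data set optimised it on its own).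

The geometry of the bridging carbon comes next. The forecaster pictured C8 bonded in part to both termini, and it expected the tert-butyl group to keep a long distance from each. It reasoned that the forming bond should be the slightly longer of the two because it thought the product the higher side, but this runs the Hammond postulate backwards: a higher product would point to a later transition state and a shorter forming bond. The calculated saddle point shows C8-C7 at 2.38 Å and C8-C6 at 2.43 Å at the transition state. On the forming bond: the forecast of 2.30 Å for C8-C7 came out 0.08 Å too short, which counts as a hit. On the breaking bond: the forecast of 2.25 Å for C8-C6 came out 0.18 Å too short.

The remaining question is how far each bond has changed at the saddle point. On what the terms mean here: the charges are IAO charges and the bond orders are of Wiberg's kind, in the IAO basis, at B3LYP-D3(BJ)/def2-SVP on the data set's geometries. The calculation gives a bond order of 0.36 for C8-C7 at the transition state and a bond order of 0.28 for C8-C6. On how far each has come: C8-C7 has made 36% of its change in bond order, and C8-C6 has made 71% of its change in bond order. The chain between the termini shows a bond order of 1.35 for C6-C3 and a bond order of 1.45 for C3-C7. On the position of the transition state: the saddle point is central.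

The answer: a barrier of 78.8 kcal/mol in electronic energy at B3LYP-D3/TZVP in the gas phase (above the reactant as the data set optimised it on its own); C8-C6 further along than C8-C7 at the transition state.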